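The step is drawn as `N#C[C:9]1=[C:8](C#N)[C@@:5]2(c3c(F)c(F)c(F)c(F)c3F)[CH:11]=[CH:4][C@@H:2]1[CH2:6][CH2:10]2>>N#C[c:9]1[c:8](C#N)[c:5](-c2c(F)c(F)c(F)c(F)c2F)[cH:11][cH:4][cH:2]1.[CH2:6]=[CH2:10]`. C5 is a bridgehead carbon: it carries a pentafluorophenyl group and is bonded to C8, C11 and C10. C2, the opposite bridgehead, carries a hydrogen and is bonded to C9, C4 and C6. C8 and C9 each carry a cyano group and share a double bond, a second double bond joins C4 and C11, and C6 and C10 are the two methylene carbons.

Which bonds must change? C5-C10 and C2-C6 break. C6-C10 rises to a double bond, and the two methylene carbons leave as ethylene, `C=C`. The six-membered ring of C2, C4, C11, C5, C8 and C9 stays behind as the benzene ring of `N#Cc1cccc(-c2c(F)c(F)c(F)c(F)c2F)c1C#N`, with both cyano groups and the pentafluorophenyl group on it.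

As drawn, from left to right, this step is a retro-Diels-Alder loss of an alkene from a bicyclooctadiene to an arene.

The saddle point of this step and the minima on both sides were optimised at B3LYP-D3(BJ)/def2-SVP, and every other level here is a single point on those geometries. What does each of these levels do to the barrier, how high does the barrier then stand, and what does the reaction energy come to?

The shifts come one level at a time. Throughout, energies are given in electronic energy at B3LYP-D3(BJ)/def2-SVP in the gas phase, unless something else is named, and a barrier is counted from the reactant at its lowest located minimum. To begin with, in electronic energy in the gas phase, the change from B3LYP-D3(BJ)/def2-SVP to B3LYP-D3(BJ)/def2-TZVP//B3LYP-D3(BJ)/def2-SVP lowers the barrier, counted from the reactant at its lowest located minimum, by 2.1 kcal/mol. Next in line, in electronic energy in the gas phase, the change from B3LYP-D3(BJ)/def2-SVP to PBE0-D3(BJ)/def2-TZVP//B3LYP-D3(BJ)/def2-SVP raises the barrier, counted from the reactant at its lowest located minimum, by 4.4 kcal/mol. Then, in electronic energy in the gas phase, the change from B3LYP-D3(BJ)/def2-SVP to ωB97M-V/def2-TZVP//B3LYP-D3(BJ)/def2-SVP raises the barrier, counted from the reactant at its lowest located minimum, by 7.6 kcal/mol. The last two levels differ from each other in basis set alone. For the first of them, in electronic energy in the gas phase, the change from B3LYP-D3(BJ)/def2-SVP to ωB97X-D/def2-SVP//B3LYP-D3(BJ)/def2-SVP raises the barrier, counted from the reactant at its lowest located minimum, by 9.3 kcal/mol. For the second, in electronic energy in the gas phase, the change from B3LYP-D3(BJ)/def2-SVP to ωB97X-D/def2-TZVP//B3LYP-D3(BJ)/def2-SVP raises the barrier, counted from the reactant at its lowest located minimum, by 7.4 kcal/mol.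

How high, then, is the barrier itself at each level? On the geometries optimised at B3LYP-D3(BJ)/def2-SVP, the saddle point's and those of the minima on both sides, the barrier in electronic energy above the reactant at its lowest located minimum in the gas phase comes to 28.6 kcal/mol at B3LYP-D3(BJ)/def2-SVP, 26.5 kcal/mol at B3LYP-D3(BJ)/def2-TZVP, 33.0 kcal/mol at PBE0-D3(BJ)/def2-TZVP, 36.2 kcal/mol at ωB97M-V/def2-TZVP, 37.9 kcal/mol at ωB97X-D/def2-SVP and 36.0 kcal/mol at ωB97X-D/def2-TZVP.

One question remains: what separates the bicyclic reactant from the substituted arene and ethylene once they have parted? The calculation gives a -0.5 kcal/mol reaction energy in electronic energy between the separate, relaxed molecules of the two sides at B3LYP-D3(BJ)/def2-SVP in the gas phase. Next comes a -7.3 kcal/mol reaction energy in electronic energy between the separate, relaxed molecules of the two sides at B3LYP-D3(BJ)/def2-TZVP//B3LYP-D3(BJ)/def2-SVP in the gas phase. The two levels after that give a 4.2 kcal/mol reaction energy in electronic energy between the separate, relaxed molecules of the two sides at PBE0-D3(BJ)/def2-TZVP//B3LYP-D3(BJ)/def2-SVP in the gas phase and a 2.9 kcal/mol reaction energy in electronic energy between the separate, relaxed molecules of the two sides at ωB97M-V/def2-TZVP//B3LYP-D3(BJ)/def2-SVP in the gas phase. The final pair is a 6.3 kcal/mol reaction energy in electronic energy between the separate, relaxed molecules of the two sides at ωB97X-D/def2-SVP//B3LYP-D3(BJ)/def2-SVP in the gas phase and a -0.1 kcal/mol reaction energy in electronic energy between the separate, relaxed molecules of the two sides at ωB97X-D/def2-TZVP//B3LYP-D3(BJ)/def2-SVP in the gas phase.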